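Look with me at what sits on the reacting atoms of `O=[N+]([O-])c1ccc([C@@H:9]([CH:5]=[CH2:8])[O:1][C:4](C(Cl)(Cl)Cl)=[NH:3])cc1`. What does C9 carry? It carries one hydrogen, the oxygen O1, the vinyl carbon C5, and a phenyl ring with a nitro group para to C9; as drawn, C9 is a stereocentre. Next to it stands C5, which bears one hydrogen and is doubly bonded to C8, a methylene end. And what is O1 joined to, besides C9? You find C4 there, which holds a trichloromethyl group and a double bond to N3, and N3 carries one hydrogen. Here is the whole step as drawn: `O=[N+]([O-])c1ccc([C@@H:9]([CH:5]=[CH2:8])[O:1][C:4](C(Cl)(Cl)Cl)=[NH:3])cc1>>O=[N+]([O-])c1ccc(/[CH:9]=[CH:5]/[CH2:8][NH:3][C:4](C(Cl)(Cl)Cl)=[O:1])cc1`. As drawn, from left to right, this step is a [3,3]-sigmatropic rearrangement of an allylic imidate to an amide (the Overman type).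

Which bonds change? Read them off the two drawings and you get six. N3-C8 forms. O1-C9 breaks. The other four change their order: C4-O1 rises to a double bond, N3-C4 drops to a single bond, C9-C5 rises to a double bond, and C5-C8 drops to a single bond. At the saddle point the reacting atoms O1, C4, N3, C8, C5 and C9 form a ring of six atoms, a chair.

What is new in the product, `[O:1]=[C:4]([NH:3][CH2:8]/[CH:5]=[CH:9]/c1ccc([N+](=O)[O-])cc1)C(Cl)(Cl)Cl`? C4 now bears a carbonyl oxygen, with N3 as its amide nitrogen, and N3 holds one hydrogen and the methylene carbon C8. The new double bond between C9 and C5 is drawn trans, with the nitro-substituted phenyl ring and one hydrogen on C9, and the stereocentre of the reactant is gone.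

On geometries from B3LYP-D3(BJ)/def2-SVP throughout: electronic energies in the gas phase, with barriers from the reactant at its lowest located minimum. From M06-2X/def2-TZVP to ωB97M-V/def2-TZVP this step's barrier goes from 35.1 kcal/mol to 33.6 kcal/mol: by -1.5 kcal/mol. The 122 steps of its class computed alike show -2.0 kcal/mol in the median for that change, eight of ten between -3.0 kcal/mol and -1.3 kcal/mol: this step lies inside that span. Add the class's median to a barrier at M06-2X/def2-TZVP: in eight of ten or more of these steps the sum lay within 1.0 kcal/mol of the barrier at ωB97M-V/def2-TZVP; on a next step of the class allow for as much. For this step too the sum came within the allowance: 33.1 kcal/mol, 0.5 kcal/mol from its barrier at ωB97M-V/def2-TZVP; taken as it is, the barrier at M06-2X/def2-TZVP misses that at ωB97M-V/def2-TZVP by 1.5 kcal/mol; this step is itself among the 122 steps counted.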